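`[CH2:7]=[O+:5][O-:3].CC(=O)/[CH:8]=[CH:1]/Cl`

Look at the bonds with me. Two new bonds form in this step: C7-C1 forms, joining the methylene carbon of `[CH2:7]=[O+:5][O-:3]` to the chlorine-bearing carbon of `CC(=O)/[CH:8]=[CH:1]/Cl`, and O3-C8 forms, joining the terminal oxygen to the carbon next to the acetyl group. The bond C7-O5 drops to a single bond, and C1-C8 drops to a single bond as well. What do you get? The product `CC(=O)[C@H:8]1[O:3][O:5][CH2:7][C@@H:1]1Cl`, whose ring holds five atoms: two oxygens and three carbons. The saddle point located for this approach is the endo one, with the enone s-cis.

Now the question you came for: how high is the barrier? Before you write anything down, ask a second question: a barrier in which energy, and counted from where? Here is our convention: barriers are counted from the separated molecules; unless something else is named they are given in electronic energy, in the gas phase, at ωB97M-V/def2-TZVP//B3LYP-D3(BJ)/def2-SVP.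

With that fixed, the saddle point stands at a -6.0 kcal/mol barrier in electronic energy above the separated molecules at ωB97M-V/def2-TZVP//B3LYP-D3(BJ)/def2-SVP in the gas phase. You read the sign correctly, and the number belongs to the bare electronic energy alone.

What does the zero-point energy do to it? The calculation finds a -4.3 kcal/mol barrier in electronic energy with zero-point energy above the separated molecules at ωB97M-V/def2-TZVP//B3LYP-D3(BJ)/def2-SVP in the gas phase. Next in line is the enthalpy. The enthalpy of activation is the enthalpy of the saddle point minus that of the starting molecules, thermal corrections included on both sides. For our step it comes out as a -5.0 kcal/mol barrier in enthalpy above the separated molecules at ωB97M-V/def2-TZVP//B3LYP-D3(BJ)/def2-SVP in the gas phase.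

And the free energy? Here you meet an 8.2 kcal/mol barrier in free energy (harmonic, 1 atm) above the separated molecules at ωB97M-V/def2-TZVP//B3LYP-D3(BJ)/def2-SVP in the gas phase. Stated as a shift, going from electronic energy to free energy (harmonic, 1 atm) at B3LYP-D3(BJ)/def2-SVP in the gas phase raises the barrier, counted from the separated molecules, by 14.2 kcal/mol. Does the handling of the low modes matter? With that treatment you have an 8.4 kcal/mol barrier in free energy (low modes after Grimme, 1 atm) above the separated molecules at ωB97M-V/def2-TZVP//B3LYP-D3(BJ)/def2-SVP in the gas phase. And the standard state? Changing it leads to a 6.3 kcal/mol barrier in free energy (harmonic, 1 M) above the separated molecules at ωB97M-V/def2-TZVP//B3LYP-D3(BJ)/def2-SVP in the gas phase, and with both changes made the result is a 6.5 kcal/mol barrier in free energy (low modes after Grimme, 1 M) above the separated molecules at ωB97M-V/def2-TZVP//B3LYP-D3(BJ)/def2-SVP in the gas phase.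

Now keep the geometries and change the level of theory. What does each one say? Side by side, on the geometries optimised at B3LYP-D3(BJ)/def2-SVP, the saddle point's and those of the minima on both sides, the barrier in electronic energy above the separated molecules in the gas phase comes to -9.4 kcal/mol at B3LYP-D3(BJ)/def2-SVP, -5.3 kcal/mol at B3LYP-D3(BJ)/def2-TZVP, -8.6 kcal/mol at M06-2X/6-31G(d), -4.4 kcal/mol at ωB97X-D/6-311+G(d,p) and -6.0 kcal/mol at ωB97M-V/def2-TZVP. Take the shifts against the geometry's own level one at a time. For the first, in electronic energy in the gas phase, the change from B3LYP-D3(BJ)/def2-SVP to B3LYP-D3(BJ)/def2-TZVP//B3LYP-D3(BJ)/def2-SVP raises the barrier, counted from the separated molecules, by 4.2 kcal/mol. For the second, in electronic energy in the gas phase, the change from B3LYP-D3(BJ)/def2-SVP to M06-2X/6-31G(d)//B3LYP-D3(BJ)/def2-SVP moves the barrier, counted from the separated molecules, by 0.8 kcal/mol, which counts as about the same. For the third, in electronic energy in the gas phase, the change from B3LYP-D3(BJ)/def2-SVP to ωB97X-D/6-311+G(d,p)//B3LYP-D3(BJ)/def2-SVP raises the barrier, counted from the separated molecules, by 5.0 kcal/mol.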